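In `C1CC([S@:1]([CH2:9][CH:3]=[CH2:7])=[O:2])C1>>C1CC([S:1][O:2][CH2:7][CH:3]=[CH2:9])C1`, the bond C7-O2 has to be made and the bond C9-S1 has to be broken: what happens at these atoms, and how high is the barrier?

As drawn, from left to right, this step is a [2,3]-sigmatropic rearrangement of an allylic sulfoxide or selenoxide (the Mislow-Evans type).

Take the reactant first. S1 carries three groups as drawn: O2 by a double bond, C9 by a single bond, and a cyclobutyl ring by a single bond to a ring carbon that bears one hydrogen. The configuration at S1 is drawn as defined. The cyclobutyl ring is made of four carbon atoms, and its bonds stay as they are in this step. C9 is a methylene carbon that joins S1 to a vinyl group. In that vinyl group C3 bears one hydrogen, C7 is a terminal methylene carbon with two hydrogens, and a double bond joins C3 and C7.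

Now the changes. The new bond C7-O2 forms at the end of the allyl chain that is not attached to sulfur. C9-S1 breaks at the other end of that chain. C3-C9 rises to a double bond, C7-C3 drops to a single bond, and S1-O2 drops to a single bond, all in the same step. At the saddle point S1, O2, C7, C3 and C9 form a ring of five atoms.

What is new in the product `[CH2:9]=[CH:3][CH2:7][O:2][S:1]C1CCC1` is the C7-O2 bond and the double bond between C3 and C9. S1 now bears O2 and the cyclobutyl ring, O2 links S1 to C7, and C9 is the terminal methylene carbon.

Electronic energies in the gas phase, barriers from the reactant at its lowest located minimum; both levels on geometries from B3LYP-D3(BJ)/def2-SVP.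

Between M06-2X/def2-TZVP and ωB97M-V/def2-TZVP this step's barrier moves by +1.0 kcal/mol: from 26.8 kcal/mol to 27.8 kcal/mol.

Eight of ten of the 99 steps of its class computed alike show a move between -0.2 kcal/mol and +1.0 kcal/mol, with a median of +0.4 kcal/mol: this step lies at the upper edge of that span.

Between M06-2X/def2-TZVP and ωB97M-V/def2-TZVP the class's median move is small, +0.4 kcal/mol: on a next step of this class computed alike it is the allowance that counts: 0.6 kcal/mol around the barrier at M06-2X/def2-TZVP with the median added, as in eight of ten or more of these steps.

For this step the sum is 27.2 kcal/mol and the barrier at ωB97M-V/def2-TZVP 27.8 kcal/mol: 0.6 kcal/mol apart, within the allowance; taken as it is, the barrier at M06-2X/def2-TZVP misses that at ωB97M-V/def2-TZVP by 1.0 kcal/mol; this step is one of the 99 steps counted.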